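At the reactant end of the path there are two separate molecules, `[CH:4]#[N+:8][NH-:6]` and `Clc1ccccc1C[C:2]#[CH:1]`. One is a chain of three heavy atoms: C4 carries a hydrogen and is triple-bonded to N8, which has a formal plus charge, and N6 carries a hydrogen and a formal minus charge. The other is a terminal alkyne: C1 carries the hydrogen, and C2 is joined to a methylene group that leads to a benzene ring with a chlorine on the neighbouring ring carbon. The whole change as drawn is `[CH:4]#[N+:8][NH-:6].Clc1ccccc1C[C:2]#[CH:1]>>Clc1ccccc1C[c:2]1[nH:6][n:8][cH:4][cH:1]1`.

As drawn, from left to right, this step is a 1,3-dipolar cycloaddition of a nitrile imine to an alkyne.

On the right stands `Clc1ccccc1C[c:2]1[cH:1][cH:4][n:8][nH:6]1`, with a five-membered ring that holds two adjacent nitrogens. Reading round that ring gives N6, N8, C4, C1 and C2. The chain supplies three ring atoms and the alkyne supplies two. Two bonds have to form, C4-C1 and N6-C2. C4 and N6 are the ends of the chain, and C1 and C2 are the ends of the triple bond, so each end of one molecule has a partner in the other. N8 sits between N6 and C4 and takes no new bond. C4-N8 and C1-C2 are drawn as triple bonds on the left and as ring bonds on the right. The methylene arm with its chlorinated ring stays on C2, and N6 keeps its hydrogen.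

For anyone planning this coupling, the open matters are the place of the transition state on the path, its height, and the energy between the two ends. Here the level is B3LYP-D3(BJ)/def2-SVP in the gas phase, energies are told in electronic energy and a barrier is measured from the complex of the two partners, save where something else is named. Charges are IAO charges and bond orders are Wiberg bond orders in the IAO basis.

Where do C4 and C1, and N6 and C2, stand at a point near the start of the stretch in which the bonds change? 2% of the way along the stretch of the path in which the bonds change, the electronic energy at B3LYP-D3(BJ)/def2-SVP in the gas phase lies 10.4 kcal/mol above the complex of the two partners; C4-C1 measures 2.57 Å (bond order 0.08), N6-C2 measures 2.63 Å (0.07).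

Where does the transition state lie? The transition state comes at 20% of the stretch of the path in which the bonds change.

Is that transition state early or late, going by the two forming bonds? Early or late is judged here by the bond orders: on average the two forming bonds have come 16% of their way at the transition state (early under 40%, late over 60%), which makes it early; the place on the way, in per cent of the stretch, is a second measure.

How high is it? The calculation gives a 13.2 kcal/mol barrier above the complex of the two partners, in electronic energy at B3LYP-D3(BJ)/def2-SVP in the gas phase. Beside it stands a 14.4 kcal/mol barrier above the complex of the two partners, in electronic energy at ωB97M-V/def2-TZVP//B3LYP-D3(BJ)/def2-SVP in the gas phase.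

The path runs in one stage.

Now look once again at C4-C1 and N6-C2, the two new ring bonds. 73% of the way along the stretch of the path in which the bonds change, the electronic energy at B3LYP-D3(BJ)/def2-SVP in the gas phase lies 48.0 kcal/mol below the complex of the two partners; C4-C1 measures 1.56 Å (bond order 1.07), N6-C2 measures 1.87 Å (0.86). At 73% of that stretch the path is not yet at its end: the energy there lies 57.8 kcal/mol above the minimum at the product end of the path. The whole step has a reaction energy that comes to -105.8 kcal/mol between the minima at the two ends of the path, in electronic energy at B3LYP-D3(BJ)/def2-SVP in the gas phase.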